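What could the forecaster see, and what could it not? It saw the drawn structures and the bonds that change, and it saw no number of the calculation. The drawing is this: `c1(oc2c(n1)[n:4]cc(c2)Br)-c1c(ccc(NC(c2ccco2)=O)c1)F.[Br:1][CH2:5]C=C>>c1ccoc1C(=O)Nc1cc(-c2oc3c(n2)[n+:4]([CH2:5]C=C)cc(Br)c3)c(F)cc1.[Br-:1]`.

The change drawn is a halide displacement at carbon by a pyridine-type nitrogen.

N4 is a ring nitrogen of the substrate. C5 is the methylene carbon of the allyl bromide, and Br1 is bonded to it. N4-C5 forms and C5-Br1 breaks. Two neutral molecules stand on the left, and a cation and a bromide anion stand on the right. What needs answering at this point? Two things: how high the barrier stands, and how long the two changing bonds are at the transition state.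

The forecaster reasoned that nothing would stabilise the growing separation of charge. It expected that separation to weigh on the barrier. The forecaster thought the allyl group should help at C5. It judged N4 a poor nucleophile, in a ring made electron-poor by the ring bromine and the fused oxazole with its aryl substituent. It reasoned that the large ring framework would offset part of this by spreading the positive charge. The forecaster assumed that bringing two molecules together would add a further cost in free energy. On the lengths, the forecaster reasoned that the bromide would have to stretch a long way before the charges could separate. It expected the forming N4-C5 bond to be fairly advanced, and it expected that bond to stay longer than its final length.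

What stands behind the numbers that can test this? Structures and energies were computed with OrbMol v2, which is a neural network potential. Throughout, energies are gas-phase free energy (1 atm, 298 K, Grimme's treatment of low modes), counted from the separated molecules, if nothing else is said.

How high is the climb, then? The calculation arrives at a 42.3 kcal/mol barrier. The blind guess of 34.0 kcal/mol for the barrier lay 8.3 kcal/mol too low. The barrier is that of one initial conformer.

What do the two bonds look like at the saddle point? Lengths and bond orders answer that, and bond orders (Wiberg) and charges were taken from GFN2-xTB.

Take the forming bond. The optimised saddle point shows an N4-C5 separation of 1.88 Å at the saddle point. The forecast of 2.02 Å for N4-C5 turned out 0.14 Å too long. The same structure carries N4-C5 with a bond order of 0.45. The product has N4-C5 of length 1.46 Å at the product end of the path.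

Which molecule carries what at the transition state? The substrate has given up charge at the saddle point, and the allyl bromide has taken up charge at the saddle point.

What remains is the bond that breaks. The reactant has a C5-Br1 distance of 1.97 Å at the start of the path. The saddle point shows C5-Br1 with a bond order of 0.34 in the transition structure and a C5-Br1 distance of 2.62 Å in the transition state. The forecast of 2.50 Å for C5-Br1 came out 0.12 Å too short. The potential approximates ωB97M-V in def2-TZVPD.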